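Bonds to make and break, by label: start from the drawing, `Fc1cc(F)cc(-c2cc[c:2]([N:5]=[N+:7]=[N-:6])[n:8]c2)c1>>Fc1cc(F)cc(-c2cc[c:2]3[n:5][n:7][n:6][n:8]3c2)c1`. The step drawn here, read from left to right, is an azide-tetrazole ring closure.

N8-N6 forms. It is the one new bond on the product side, and the drawing breaks no bond at all. Left-hand molecule: a pyridine with two substituents. N8 is its ring nitrogen, and C2, the ring carbon next to N8, carries the azide group, a chain of three nitrogens running N5, N7, N6. N5 is the nitrogen bonded to C2, and N6 is the terminal one. The azide is drawn with a formal plus charge on N7 and a formal minus charge on N6. The second substituent is a phenyl ring with two fluorines, both meta to the link between the two rings, and it sits on the pyridine carbon para to C2.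

Right-hand molecule: a fused bicycle, tetrazolo[1,5-a]pyridine carrying that same difluorophenyl group. Its five-membered ring holds four nitrogens and one carbon, and it shares an edge with the six-membered ring. The two shared atoms are C2 and N8. The drawing has no formal charges on this side. N6 has one neighbour on the left, N7, and two on the right, N7 and N8. N8 has two neighbours on the left and three on the right. C2-N5 gains double-bond character: it is drawn as a single link to the azide on the left and stands inside the new ring on the right.

Electronic energies in the gas phase are used throughout; the two levels differ in how the energy is computed, not in the structures: the geometries are those of B3LYP-D3(BJ)/def2-SVP; by reaction energy is meant the difference between the reactant and the product, each at its lowest located minimum. For this step the calculation gives a reaction energy of 3.0 kcal/mol at B3LYP/def2-SVP and of 2.2 kcal/mol at B3LYP-D3(BJ)/def2-SVP, a shift of -0.8 kcal/mol. For this class (401 counted steps), the median shift is -0.8 kcal/mol, with eight of ten between -1.2 kcal/mol and -0.3 kcal/mol; this step is among those counted and lies inside that span. On a further step of the class, the class's rule gives that step's reaction energy at B3LYP-D3(BJ)/def2-SVP as the one at B3LYP/def2-SVP less 0.8 kcal/mol; 0.5 kcal/mol is the margin, that span's farthest reach from its median; that margin is on the change of level alone. Worked on this step, 3.0 kcal/mol less 0.8 kcal/mol makes 2.2 kcal/mol: the value at B3LYP-D3(BJ)/def2-SVP, to the tenth. With the geometries unchanged, a better level, ωB97M-V/def2-TZVP, gives this step a reaction energy of -3.7 kcal/mol. In electronic energy the step is therefore downhill, not uphill.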